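On seeing `CC/[CH:5]=[N+:1](/C)[CH2-:4].CC[C:2]#[CH:8]>>CC[C@@H:5]1[N:1](C)[CH2:4][CH:8]=[C:2]1CC`, the forecaster pictured C4-C8 and C5-C2 closing a five-membered ring. The step drawn here, read from left to right, is a 1,3-dipolar cycloaddition of an azomethine ylide to an alkyne. Partner A is `[CH2-:4]/[N+:1](C)=[CH:5]\CC`, which bears N1, C4 and C5, and partner B is `[CH:8]#[C:2]CC`, which bears C2 and C8.

The drawing fixes what must change. In partner A, N1 carries the formal positive charge and a methyl group, C4 is the methylene end with the formal negative charge, and C5 bears an ethyl group. In partner B, C8 is the terminal alkyne carbon and C2 bears the other ethyl group. C4-C8 and C5-C2 are the two new bonds, C5-N1 drops to a single bond, and the product has a double bond between C2 and C8, where partner B has a triple bond. The ring of the product holds N1, C4, C8, C2 and C5.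

From these structures alone, the two pairings of carbon atoms were expected to differ. The forecaster reasoned that the unsubstituted carbons C4 and C8 would meet little resistance. It also expected the charge-rich methylene end to suit the larger orbital coefficient on the terminal alkyne carbon. The pairing of C5 with C2 should bring two substituted carbons together, and the forecaster judged that pairing less favourable in space and in its electronics. Therefore the forecaster expected C4-C8 to be distinctly shorter than C5-C2 at the transition state. Both forming bonds should still be long at that point. The forecaster concluded that the transition state would be early, since the two new bonds and the closing ring should release a great deal of energy. An unstabilized ylide and an unactivated alkyne should make no strong donor-acceptor match, and the forecaster expected a moderate barrier for that reason. The high reactivity of the ylide and the energy released were expected to keep the barrier from climbing further.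

The calculation can now speak to these points in turn, beginning with the geometry of the saddle point. At one end of the ring in the making, the optimised structure has a C5-C2 distance of 2.50 Å at the transition state. The forecast of 2.45 Å for C5-C2 came out 0.05 Å too short, which counts as a hit. The other end of the ring shows a C4-C8 distance of 2.50 Å. The forecast of 2.25 Å for C4-C8 came out 0.25 Å too short. Set side by side, C5-C2 at the transition state, 2.50 Å, and C4-C8, 2.50 Å, are about the same. For scale, the closed ring has a C5-C2 distance of 1.52 Å at the product end of the path and a C4-C8 distance of 1.50 Å.

The next question concerns the bonding, and by bond order is meant the Wiberg bond order in the IAO basis, by charge the IAO charge, at B3LYP-D3(BJ)/def2-SVP. The two forming bonds stand at a bond order of 0.20 for C5-C2 at the transition state and a bond order of 0.22 for C4-C8. Inside the partners, the saddle point carries a bond order of 1.33 for C5-N1, a bond order of 2.63 for C2-C8 and a bond order of 1.33 for C4-N1. C5-C2 stands at 19% of its change in bond order, and C4-C8 stands at 20% of its change in bond order. On average the two forming bonds stand at 19% of their change in bond order. That leads to the position of the saddle point on the path. The blind forecast that the transition state would be early holds: the saddle point is early. On the course of the two new bonds, along the path C4-C8 and C5-C2 change together, and at the transition state, C4-C8 and C5-C2 are about equally far along. Along the path the bonds change in one stage. Charge moves between the partners as well: partner A has given up 0.13 e of charge at the transition state, and partner B has taken up 0.13 e of charge at the transition state.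

Only now do energies enter the account. Unless something else is named, barriers are counted from the complex of the two partners and given in electronic energy, in the gas phase, at ωB97M-V/def2-TZVP//B3LYP-D3(BJ)/def2-SVP. Reaching the saddle point costs each partner a change of shape, and the electronic distortion energy of partner A at B3LYP-D3(BJ)/def2-SVP in the gas phase, 6.8 kcal/mol, and that of partner B, 6.6 kcal/mol, are about the same. Against this cost stands an electronic interaction energy of -13.4 kcal/mol between the two distorted partners at the transition state at B3LYP-D3(BJ)/def2-SVP in the gas phase. Past the saddle point comes a -81.4 kcal/mol reaction energy at ωB97M-V/def2-TZVP//B3LYP-D3(BJ)/def2-SVP in the gas phase, in electronic energy, between the minima at the two ends of the path. Last comes the height of the barrier itself. One set of structures, the saddle point and the minima on both sides as optimised at B3LYP-D3(BJ)/def2-SVP, gives a barrier in electronic energy above the complex of the two partners in the gas phase of 4.5 kcal/mol at B3LYP-D3(BJ)/def2-SVP, 3.2 kcal/mol at PBE0-D3(BJ)/def2-SVP, 6.9 kcal/mol at ωB97X-D/6-311+G(d,p), 7.5 kcal/mol at ωB97X-D/def2-TZVP and 6.0 kcal/mol at ωB97M-V/def2-TZVP. The blind forecast of 14.0 kcal/mol for the barrier in electronic energy above the complex of the two partners at ωB97M-V/def2-TZVP//B3LYP-D3(BJ)/def2-SVP in the gas phase came out 8.0 kcal/mol too high.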